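`c1cc2c(C(CCO2)(C)C)cc1/C(=C/c1ccc([CH:6]=[O:3])cc1)C.N1([C:9]SC(=C1C)C)C.CO`

You need two bonds in view, C6-C9 and C6-O3, so read them off the drawing: `c1cc2c(C(CCO2)(C)C)cc1/C(=C/c1ccc([CH:6]=[O:3])cc1)C.N1([C:9]SC(=C1C)C)C.CO>>c1c(/C(=C/c2ccc([C@H:6]([O-:3])[c:9]3sc(C)c(C)[n+]3C)cc2)C)cc2c(OCCC2(C)C)c1.CO`. C6-C9 forms, C6-O3 falls to a single bond, and no drawn bond breaks. The change drawn is an addition of an N-heterocyclic carbene to an aldehyde, with methanol beside the oxygen.

What sits on the reacting atoms? In the substrate, C6 is the aldehyde carbon. It holds O3 and one hydrogen and is bonded to a benzene ring, and the alkene arm stands para to C6 on that ring. The trimethylthiazolylidene is a five-membered ring holding sulfur and nitrogen, with a methyl group on the nitrogen and one on each of the two remaining ring carbons. C9 lies between the sulfur and the nitrogen and carries no substituent. In the product, O3 has a formal negative charge and the ring nitrogen a formal positive charge. The methanol stands on both sides, drawn the same.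

What do you ask of the transition state? How close have C6 and C9 come there, and how much double-bond character does C6-O3 keep? Before you read the answers, note that GFN2-xTB yielded the Wiberg bond orders. At the transition state you find C6-C9 of length 2.04 Å at the transition state, which goes with C6-C9 with a bond order of 0.38. The carbon-oxygen bond shows C6-O3 with a bond order of 1.56. On the other side of the step, the new bond appears as C6-C9 at 1.53 Å at the path's end.

How large is the barrier? Now the energy: numbers mean gas-phase electronic energy, measured from the starting minimum; at the reactant end the molecules lie together as a single complex. Both energies and geometries rest on a neural network potential named OrbMol v2. The potential mimics ωB97M-V/def2-TZVPD. Every electronic energy includes a correction from a small network taught on related steps at the potential's target DFT level. The computation yields a barrier of 6.3 kcal/mol. And where does the step finish? For the step as a whole it gives a reaction energy of -4.2 kcal/mol, between the path's two minima, with the products together as one complex. The barrier starts from one conformer and arrangement of the partners, and a lower one is not ruled out. The drawing leaves out a hydrogen bond from a hydroxyl hydrogen of the methanol to O3, present at all three points.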